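The cyclopropyl member: `C[B:4](C)[C@H:7]1[CH:2]=[CH:9][CH:3]=[C:6]1C1CC1>>C[B:4](C)[C@@H:2]1[CH:7]=[C:6](C2CC2)[CH:3]=[CH:9]1`

The dimethoxymethyl member: `COC(OC)[C:6]1=[CH:3][CH:9]=[CH:2][C@@H:7]1[B:4](C)C>>COC(OC)[C:6]1=[CH:7][C@@H:2]([B:4](C)C)[CH:9]=[CH:3]1`

The two reactions shown share their class: either one, taken from left to right as drawn, is a [1,5]-sigmatropic shift of a boryl group around a cyclopentadiene ring.

Common to both: a five-membered carbon ring of C2, C9, C3, C6 and C7, a dimethylboryl group with its boron labelled B4, and one substituent on C6. Each left-hand side, in the cyclopropyl member and the dimethoxymethyl member alike, has B4 on C7, the ring carbon between C2 and C6. Each right-hand side has B4 on C2, the ring carbon between C7 and C9. The bond changes are the same for both members, atom for atom. B4-C2 forms and B4-C7 breaks. C7-C6 rises to a double bond, and C9-C3 rises to a double bond. C2-C9 drops to a single bond, and C3-C6 drops to a single bond. The one changed group is the substituent on C6: a cyclopropyl ring in the cyclopropyl member, a carbon with one hydrogen and two methoxy groups in the dimethoxymethyl member. On both sides it sits on C6, an atom whose ring bonds change. On the left-hand side C6 is next to C7, the carbon holding B4. On the right-hand side C2 holds B4, and C6 is one ring atom away from it, with C7 between them.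

Right-hand side less left-hand side, taken between the reactant and the product, each at its lowest located minimum: that is either member's reaction energy; two reaction energies within 1.0 kcal/mol of each other are too close to call; otherwise the more negative one is named as the lower; the four numbers rest on the structures optimised at B3LYP-D3(BJ)/def2-SVP, on which the harmonic frequencies are computed at the same level; neither the level nor the medium changes: each number is a reaction energy at B3LYP-D3(BJ)/def2-SVP in the gas phase; in the zero-point-corrected energy each molecule's electronic energy is raised by the zero-point energy of its harmonic vibrations.

The cyclopropyl member has a reaction energy of 1.1 kcal/mol in electronic energy, the dimethoxymethyl member one of 3.5 kcal/mol; the difference comes to 2.4 kcal/mol, and the lower value belongs to the cyclopropyl member.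

In the zero-point-corrected energy, 1.1 kcal/mol is computed as the reaction energy of the cyclopropyl member, 3.2 kcal/mol as that of the dimethoxymethyl member; the two differ by 2.1 kcal/mol, with the cyclopropyl member the lower.

The difference, the dimethoxymethyl member's reaction energy less the cyclopropyl member's, is what a formal exchange would cost or give: the dimethoxymethyl member's reaction forwards together with the cyclopropyl member's backwards.

From electronic energy to the zero-point-corrected energy, 0.0 kcal/mol is the shift of the cyclopropyl member's reaction energy and -0.3 kcal/mol that of the dimethoxymethyl member's: the difference goes from +2.4 kcal/mol to +2.1 kcal/mol, a change of 0.3 kcal/mol.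

For this class the count runs over 65 pairs, which draw on 50 reactions: this change of the kind of energy shifts a reaction energy by 0.1 kcal/mol and the difference within a pair by 0.1 kcal/mol, median sizes; in eight pairs out of ten the difference changes by at most 0.3 kcal/mol; ranking is possible in electronic energy for 47 pairs: in the zero-point-corrected energy the ranking comes out the same in 47, opposite in none, too close to call in none; that count includes this pair.

For a pair of the class that was not counted, take the difference as it stands in electronic energy and use that value in the zero-point-corrected energy: eight pairs out of ten stay within 0.3 kcal/mol; the lower member stays the lower in 47 of 47 pairs that can be ranked; in this class one reaction energy alone shifts no more than a difference changes: 0.1 kcal/mol against 0.1 kcal/mol in the median; whether the harmonic treatment is right in itself, these counts do not say.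

Held against that rule, this pair's difference changes by 0.3 kcal/mol, within the rule's 0.3 kcal/mol; the ranking is the same both times: the cyclopropyl member lies lower in electronic energy and in the zero-point-corrected energy.

How often such an estimate holds was counted on some computed cases of the class; for further cases it may hold less often.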